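Student: How much does the barrier of this ring closure depend on the level at which it is evaluated?

Tutor: Let us begin with what the drawing of `C[C:3](C)=[CH:6]/[CH:2]=[CH:8]\N` tells us. It is a chain of four carbons with two double bonds. At one end stands C3, which carries two methyl groups and no hydrogen. At the other end stands C8, which carries the amino group and one hydrogen. Between them sit C6 and C2, each with one hydrogen; C6 is joined to C3, and C2 is joined to C8.

Now look at the product, `C[C:3]1(C)[CH:6]=[CH:2][C@@H:8]1N`. The two ends of the chain have been joined. C3-C8 forms, so a ring closes. C3-C6 drops to a single bond, and C8-C2 drops to a single bond as well. In the middle of the chain, C6-C2 rises to a double bond. C3 now bears its two methyl groups beside the carbon that holds the amino group, and C8 has become a stereocentre. At the saddle point the reacting atoms form a ring of four atoms, namely C3, C6, C2 and C8.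

The saddle point and the minima on both sides were optimised at B3LYP-D3(BJ)/def2-SVP; the other levels are single points on those same geometries. What is open, then? How high is the climb at the geometry's own level? What does each of the other levels make of it? And what does the closed ring cost against the open chain?

A convention comes before any number: energies are given in electronic energy at B3LYP-D3(BJ)/def2-SVP in the gas phase, unless something else is named, and a barrier is counted from the minimum at the reactant end of the path.

For the climb, the calculation gives a 57.4 kcal/mol barrier in electronic energy above the minimum at the reactant end of the path at B3LYP-D3(BJ)/def2-SVP in the gas phase. For the ends of the path, it gives a reaction energy in electronic energy between the minima at the two ends of the path at B3LYP-D3(BJ)/def2-SVP in the gas phase that comes to 19.0 kcal/mol.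

Next in line is the second level. There the calculation gives a 60.4 kcal/mol barrier in electronic energy above the minimum at the reactant end of the path at M06-2X/def2-TZVP//B3LYP-D3(BJ)/def2-SVP in the gas phase. Set against the geometry's own level, in electronic energy in the gas phase, the change from B3LYP-D3(BJ)/def2-SVP to M06-2X/def2-TZVP//B3LYP-D3(BJ)/def2-SVP raises the barrier, counted from the minimum at the reactant end of the path, by 3.0 kcal/mol. Between the ends of the path the calculation gives a reaction energy in electronic energy between the minima at the two ends of the path at M06-2X/def2-TZVP//B3LYP-D3(BJ)/def2-SVP in the gas phase that comes to 17.2 kcal/mol.

Then the third level. The calculation gives a 58.7 kcal/mol barrier in electronic energy above the minimum at the reactant end of the path at ωB97M-V/def2-TZVP//B3LYP-D3(BJ)/def2-SVP in the gas phase. Between the ends of the path it gives a reaction energy in electronic energy between the minima at the two ends of the path at ωB97M-V/def2-TZVP//B3LYP-D3(BJ)/def2-SVP in the gas phase that comes to 14.6 kcal/mol. As for the shift of the climb, in electronic energy in the gas phase, the change from B3LYP-D3(BJ)/def2-SVP to ωB97M-V/def2-TZVP//B3LYP-D3(BJ)/def2-SVP raises the barrier, counted from the minimum at the reactant end of the path, by 1.3 kcal/mol.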